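The groups on and next to the reacting atoms can be read directly from the reaction as drawn, `C[C:9]1(N)[NH:2][C:5](=O)[CH2:1]1>>[H]/[N:2]=[C:9](/C)N.O=[C:5]=[CH2:1]`. What is called its class here: steps of two public data sets, computed anew, whose bonds form, break and change in order between the same elements and in the same pattern as this one's. The reactant, `C[C:9]1(N)[CH2:1][C:5](=O)[NH:2]1`, is a four-membered lactam whose ring runs from C9 to N2, on to C5, on to C1 and back to C9. The ring holds one nitrogen and three carbons. C9 is a quaternary ring carbon that bears a methyl group and an amino group, and its ring neighbours are N2 and C1. N2 is a ring nitrogen with one hydrogen, bonded to C9 and to the carbonyl carbon C5. C5 bears the carbonyl oxygen and is also bonded to C1, a ring methylene carbon with two hydrogens. The methyl and amino groups thus stand at one end of C9-C1, and the carbonyl oxygen stands at one end of N2-C5. The drawn reactant carries no formal charge, and neither product does. In the step two ring bonds break, C9-C1 and N2-C5, and these two bonds share no atom. C1-C5 rises to a double bond, and C9-N2 rises to a double bond. At the saddle point the reacting atoms form a ring of four atoms. The carbon-oxygen bond at C5 is drawn double on both sides, and every hydrogen stays on the atom that bears it in the reactant. The products are two separate molecules: `[H]/[N:2]=[C:9](/C)N`, an amidine with the methyl and amino groups on C9 and one hydrogen on N2, and `[CH2:1]=[C:5]=O`, a ketene with the oxygen on C5 and a methylene end at C1. Electronic energies in the gas phase, barriers from the minimum at the reactant end of the path; both levels on geometries from B3LYP-D3(BJ)/def2-SVP. This step's barrier reads 44.3 kcal/mol at M06-2X/def2-TZVP and 46.0 kcal/mol at ωB97M-V/def2-TZVP, a move by +1.7 kcal/mol. The 85 steps of its class computed alike show +0.6 kcal/mol in the median for that change, eight of ten between -0.3 kcal/mol and +1.7 kcal/mol: this step lies at the upper edge of that span. For a next step of this class computed alike: add the class's median to the barrier at M06-2X/def2-TZVP and allow for 1.1 kcal/mol: in eight of ten or more of these steps the sum lay that near the barrier at ωB97M-V/def2-TZVP. For this step too the sum came within the allowance: 44.9 kcal/mol, 1.1 kcal/mol from its barrier at ωB97M-V/def2-TZVP; taken as it is, the barrier at M06-2X/def2-TZVP misses that at ωB97M-V/def2-TZVP by 1.7 kcal/mol; this step is itself among the 85 steps counted.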